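Which bonds have to be made and which broken in `C/C(CC#N)=[C:4]1\[CH2:3][C:2](=O)[O:5]1>>CC(CC#N)=[C:4]=[CH2:3].O=[C:2]=[O:5]`, read from left to right, and what stands at the atoms they join?

The step drawn here, read from left to right, is a loss of carbon dioxide from a 4-alkylidene beta-lactone to an allene.

C3-C2 and O5-C4 are the two bonds that break. No bond forms between atoms that are unjoined on the left. Between atoms already joined, C3-C4 rises to a double bond, and C2-O5 rises to a double bond.

The left side is one molecule, `C/C(CC#N)=[C:4]1\[CH2:3][C:2](=O)[O:5]1`, and it holds a four-membered ring. The ring runs through C2, C3, C4 and O5 in that sequence and closes back to C2. C2 is the carbonyl carbon of the lactone. C3 is a methylene carbon with two hydrogens. C4 carries the alkylidene double bond, whose outer carbon bears a methyl group and a cyanomethyl group. O5 is the ring oxygen, singly bonded to both C2 and C4.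

The right side is two separate molecules, with no bond between them. One is the allene `[CH2:3]=[C:4]=C(C)CC#N`, in which C4 is the central carbon and C3 the methylene end. The other is carbon dioxide, `O=[C:2]=[O:5]`, in which C2 is the carbon and O5 one of the two oxygens. Neither side carries a formal charge.

Everything here is at B3LYP-D3(BJ)/def2-SVP in the gas phase, the geometries and harmonic frequencies too; for both reaction energies the reactant side's energy is taken off the product side's: a difference between the separate, relaxed molecules of the two sides; in this class one molecule becomes two.

For this step the calculation gives a reaction energy of 1.4 kcal/mol in electronic energy and of -1.6 kcal/mol with zero-point energy: its correction is -3.0 kcal/mol.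

The correction is a change in zero-point energy, the energy that every vibration keeps even at absolute zero: one molecule ends as two, so some vibrations have turned into free motion, and the product side holds less zero-point energy.

Leaving the class aside and counting all 8,144 computed steps in which one molecule becomes two, none larger than 24 non-hydrogen atoms, around a median of -3.8 kcal/mol, four in five of the corrections lie from -5.0 kcal/mol to -2.4 kcal/mol; for any such step of a class not counted here: take 3.8 kcal/mol off its electronic reaction energy; margin 1.4 kcal/mol.

In this one class 60 steps are counted: median correction -3.1 kcal/mol, four fifths of them between -3.3 kcal/mol and -2.9 kcal/mol; this step lies inside that range.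

With the class known, take 3.1 kcal/mol off a further step's electronic reaction energy to get the one with zero-point energy, with a margin of 0.2 kcal/mol (how far that range reaches from its median); it is the correction's spread that the margin measures: how accurate the reaction energy is at this level is another matter.

This step by the coarser rule: -2.4 kcal/mol, against -1.6 kcal/mol from the calculation, a gap of 0.8 kcal/mol, inside that rule's margin of 1.4 kcal/mol.

With the class's median instead, 1.4 kcal/mol less 3.1 kcal/mol makes -1.7 kcal/mol, 0.1 kcal/mol away from the computed -1.6 kcal/mol, inside the class's margin of 0.2 kcal/mol; the nearer estimate is the class's.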